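Notes for later, structures in hand: `COc1ccc([CH2:1][C:8]Cl)cc1>>COc1ccc(/[CH:1]=[CH:8]/Cl)cc1`. The reacting carbons are C1 and C8, bonded to each other. C8 carries a chlorine, and C1 carries an aryl ring, a benzene ring with a methoxy group para to the point of attachment.

As drawn, from left to right, this step is a 1,2-shift of hydrogen in a singlet carbene.

The reactant `COc1ccc([CH2:1][C:8]Cl)cc1` is that carbene. C8 has two bonds as drawn, one to chlorine and one to C1, and it bears no hydrogen. C1 is a methylene carbon with four bonds: to C8, to a ring carbon and to two hydrogens. One of these hydrogens is named H1, and the other has no label and stays on C1 on both sides of the arrow. The chlorine stays on C8, and the aryl ring stays on C1. The six ring carbons and the methoxy group stand outside the list of changing bonds. Neither structure carries a formal charge, and the same atoms appear on both sides of the arrow: one molecule goes in and one isomer comes out.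

Three bonds change, all among C1, C8 and H1. H1-C1 breaks. H1-C8 forms. C1-C8 rises to a double bond. H1 is the one atom that changes its partner, and its new partner is the neighbouring carbon. The product `COc1ccc(/[CH:1]=[CH:8]/Cl)cc1` is an alkene: C1 now bears the aryl ring and one hydrogen, C8 bears the chlorine and the former H1, and as drawn the aryl ring and the chlorine stand trans across the new double bond.

In this class one molecule passes through the saddle point; level, geometries and harmonic frequencies: B3LYP-D3(BJ)/def2-SVP, gas phase; both barriers count from the reactant at its lowest located minimum.

Vibrations keep half a quantum each even at absolute zero: the zero-point energy; its change on the way to the saddle point goes into the barrier.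

A correction of -1.8 kcal/mol leads from 7.3 kcal/mol in electronic energy to 5.5 kcal/mol with zero-point energy.

Over 117 counted reactions of the class: a median of -2.0 kcal/mol, -2.6 kcal/mol to -1.6 kcal/mol for four in five.

For a further reaction of the class: its electronic barrier less 2.0 kcal/mol, margin 0.6 kcal/mol: enough in at least four of five counted reactions.

What the median correction gives here, 5.3 kcal/mol, misses the computed 5.5 kcal/mol by 0.2 kcal/mol: inside the margin.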